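The question is which bonds change in the step `CS[C:7](=[S:3])[O:1][C:4]1(C(=O)C(F)(F)F)CC[CH2:9]1>>CS[C:7]([SH:3])=[O:1].O=C(C(F)(F)F)[C:4]1=[CH:9]CC1`, and how this step stands among the steps of its class. As drawn, from left to right, this step is a Chugaev elimination.

H9-S3 forms, and H9-C9 and C4-O1 break. H9 passes from C9 to S3. C4-C9 rises to a double bond, O1-C7 rises to a double bond, and C7-S3 drops to a single bond. At the transition state, the reacting atoms H9, S3, C7, O1, C4 and C9 form a ring of six atoms.

The single reactant is a xanthate ester. Its central carbon, C7, carries a methylthio group, the doubly bonded sulfur S3 and the singly bonded oxygen O1. The alkyl part of this ester is a ring of four carbons. O1 joins C7 to the ring carbon C4, which also bears a trifluoroacetyl group, whose carbonyl carbon stands between C4 and the trifluoromethyl group. The remaining two bonds of C4 go to C9 and to a ring methylene group. C9 is itself a ring methylene carbon, holding H9 and a second hydrogen.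

Two molecules stand on the product side. In the first, C7 carries the methylthio group, O1 as its carbonyl oxygen, and S3 as a thiol sulfur bearing the former H9. The second is a cyclobutene ketone. Its ring double bond joins C4, which bears the trifluoroacetyl group, to C9, which now holds one hydrogen.

Reaction energies are differences between the separate, relaxed molecules of the two sides; one set of geometries, optimised at B3LYP-D3(BJ)/def2-SVP, serves both levels; the comparison is of electronic energies in the gas phase. For this step the calculation gives a reaction energy of 5.9 kcal/mol at B3LYP/def2-SVP and of 15.3 kcal/mol at B3LYP-D3(BJ)/def2-SVP: a shift of +9.4 kcal/mol. Over 224 counted steps of this class, the median shift is +7.8 kcal/mol and eight of ten fall between +5.5 kcal/mol and +10.0 kcal/mol; this step is not among those counted; it lies inside that span. Given a further step of the class, its reaction energy at B3LYP/def2-SVP plus 7.8 kcal/mol stands for the one at B3LYP-D3(BJ)/def2-SVP, usually to within 2.3 kcal/mol (how far that span reaches from its median); such a margin covers the move from one level to the other and says nothing of the error left at the second. Applied to this step, the rule turns 5.9 kcal/mol into 13.7 kcal/mol (plus 7.8 kcal/mol); the value computed at B3LYP-D3(BJ)/def2-SVP is 15.3 kcal/mol, a gap of 1.6 kcal/mol, inside the margin; if the 7.8 kcal/mol is left out, the gap comes to 9.4 kcal/mol.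

How often such an estimate holds was counted on some computed cases of the class; for further cases it may hold less often.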